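The forecaster could see two drawn structures and the list of bonds that change. It could not see any energy, any length or any bond order. The reactant `COC(=O)O[C@H:2]1[CH:5]=[CH:9][CH:8]=[CH:7]1` is a five-membered carbon ring with two double bonds. C2 carries the oxygen of the methyl carbonate group and the hydrogen H2. In the product `COC(=O)O[C:2]1=[CH:5][CH:9]=[CH:8][CH2:7]1` that hydrogen stands on the neighbouring ring atom C7. H2-C2 breaks and H2-C7 forms. As drawn, C2-C5 rises to a double bond and C5-C9 drops to a single bond; C9-C8 rises to a double bond and C8-C7 drops to a single bond.

How high should the barrier be? The forecaster reasoned that the ring keeps the two ends of the shift close to each other, so that the hydrogen would have only a short way to go. It thought that the oxygen on C2 could steady positive character building up at that end, so the barrier should come out somewhat below that of a ring without the substituent.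

Where should the transition state lie? The forecaster argued that the oxygen would conjugate with the diene only in the product, so the step should release energy. From that it inferred that the transition state should look like the reactant and be early. The breaking bond was expected to be stretched less than the forming bond.

What does the geometry of the saddle point look like? The hydrogen starts with H2-C2 at 1.11 Å at the reactant end of the path. The optimised saddle point has H2-C2 at 1.31 Å at the transition state. The forecast of 1.35 Å for H2-C2 was 0.04 Å too long, which counts as a hit.

On the other side of the hydrogen the same structure shows H2-C7 at 1.34 Å. For this new bond, the forecast of 1.45 Å for H2-C7 was 0.11 Å too long, which counts as a hit.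

How high is the climb? A convention comes before any energy: the level is ωB97M-V/def2-TZVP//B3LYP-D3(BJ)/def2-SVP in the gas phase and the energies are given in electronic energy, unless something else is named; a barrier is counted from the minimum at the reactant end of the path. Single points with several functionals were taken on one geometry: with the saddle point and the minima on both sides kept as optimised at B3LYP-D3(BJ)/def2-SVP, the barrier in electronic energy above the minimum at the reactant end of the path in the gas phase comes to 25.8 kcal/mol at B3LYP-D3(BJ)/def2-SVP, 26.3 kcal/mol at M06-2X/def2-TZVP, 27.8 kcal/mol at ωB97X-D/6-311+G(d,p), 27.0 kcal/mol at ωB97X-D/def2-TZVP and 27.4 kcal/mol at ωB97M-V/def2-TZVP. On the height of the step, the blind forecast of 24.0 kcal/mol for the barrier in electronic energy above the minimum at the reactant end of the path at ωB97M-V/def2-TZVP//B3LYP-D3(BJ)/def2-SVP in the gas phase was 3.4 kcal/mol too low. The end of the path lies at a reaction energy of -2.8 kcal/mol in electronic energy between the minima at the two ends of the path at ωB97M-V/def2-TZVP//B3LYP-D3(BJ)/def2-SVP in the gas phase.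

How far have the bonds come at the top? One definition is needed: bond orders are Wiberg bond orders in the IAO basis and charges are IAO charges, at B3LYP-D3(BJ)/def2-SVP. For the bond to C2, H2-C2 stands at 52% of its change in bond order at the transition state. For the bond to C7, H2-C7 stands at 44% of its change in bond order. Over the pair, the two forming and breaking bonds have made 48% of their change in bond order on average. Turning to the place of the saddle point along the path, the blind forecast that the transition state would be early does not hold: the transition state is central.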